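On the left of `[CH3:6][OH:5].CC(C)(c1ncco1)[CH:7]=[O:4]>>[CH2:6]=[O:5].CC(C)(c1ncco1)[CH2:7][OH:4]`, C6 bears three hydrogens and the hydroxyl oxygen O5, while C7 bears one hydrogen, the carbonyl oxygen O4 and a quaternary carbon. The step drawn here, read from left to right, is an uncatalysed transfer of two hydrogens from an alcohol to a carbonyl group.

Which molecules are these? The alcohol, `[CH3:6][OH:5]`, is methanol: H6 is one of the hydrogens on C6, and H5 is the hydrogen on O5. The carbonyl partner, `CC(C)([CH:7]=[O:4])c1ncco1`, is an aldehyde, with C7 as its carbonyl carbon. All the species are drawn neutral.

What stands next to C7? Its neighbour is the quaternary carbon, which bears two methyl groups and an oxazole ring. The oxazole is a five-membered ring of three carbons, one nitrogen and one oxygen, and it is joined through the ring carbon that lies between the nitrogen and the oxygen. The ring and the two methyl groups carry no labels, and their bonds are the same on both sides of the arrow.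

Where do the two hydrogens go? H6-C6 breaks and H6-C7 forms, so H6 passes from carbon to carbon. O5-H5 breaks and H5-O4 forms, so H5 passes from oxygen to oxygen. C6 and C7 share no bond on either side of the arrow, and neither do O5 and O4.

What becomes of the two carbon-oxygen bonds? C6-O5 rises to a double bond, and C7-O4 drops to a single bond.

What is new on the right? Formaldehyde, `[CH2:6]=[O:5]`, has C6 bearing two hydrogens and doubly bonded to O5. In the primary alcohol `CC(C)([CH2:7][OH:4])c1ncco1`, C7 now bears two hydrogens, and O4 bears the former H5.

The geometries come from B3LYP-D3(BJ)/def2-SVP; the barriers, electronic energies in the gas phase, count from the separated molecules. Between B3LYP-D3(BJ)/def2-SVP and ωB97M-V/def2-TZVP this step's barrier moves by +8.8 kcal/mol: from 19.1 kcal/mol to 27.9 kcal/mol. The 75 steps of its class computed alike show +9.1 kcal/mol in the median for that change, eight of ten between +8.6 kcal/mol and +9.8 kcal/mol: this step lies inside that span. A next step of this class computed alike: its barrier at B3LYP-D3(BJ)/def2-SVP plus the class's median, give or take 0.7 kcal/mol, is what to expect at ωB97M-V/def2-TZVP: it held in eight of ten or more of these steps. For this step too the sum came within the allowance: 28.2 kcal/mol, 0.3 kcal/mol from its barrier at ωB97M-V/def2-TZVP; with nothing added the two barriers lie 8.8 kcal/mol apart; this step is itself among the 75 steps counted.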